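`CC(=O)[N:1]=[S@:2](c1ccccc1)[CH2:7][CH:8]=[CH2:4]`

Start with what hangs on the reacting atoms. S2 carries a phenyl ring, a double bond to N1, and an allyl chain attached through its methylene carbon C7. N1 bears an acetyl group. Along the chain, C7 is joined to C8, and C8 is double-bonded to the terminal methylene carbon C4. S2 is drawn as a stereocentre here. The reaction as drawn: `CC(=O)[N:1]=[S@:2](c1ccccc1)[CH2:7][CH:8]=[CH2:4]>>CC(=O)[N:1]([CH2:4][CH:8]=[CH2:7])[S:2]c1ccccc1`.

As drawn, from left to right, this step is a [2,3] rearrangement of an allyl sulfilimine to an N-allyl sulfenamide.

Two sigma bonds change: C7-S2 breaks and C4-N1 forms, in the same step. The new bond joins the nitrogen to the chain end remote from sulfur. Inside the chain, C8-C7 rises to a double bond and C4-C8 drops to a single bond, leaving C7 as the new terminal methylene. The sulfur-nitrogen double bond of the reactant is a single bond in the product. N1 now bears C4, the acetyl group and S2, while S2 bears only N1 and the phenyl ring, with no stereo mark.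

Electronic energies in the gas phase, barriers from the reactant at its lowest located minimum; both levels on geometries from B3LYP-D3(BJ)/def2-SVP. From B3LYP-D3(BJ)/def2-SVP to B3LYP-D3(BJ)/def2-TZVP this step's barrier goes from 12.2 kcal/mol to 15.2 kcal/mol: by +3.0 kcal/mol. The median move among 70 steps of its class computed alike is +3.6 kcal/mol; eight of ten moves range from +2.7 kcal/mol to +4.5 kcal/mol: this step lies inside that span. The B3LYP-D3(BJ)/def2-TZVP barrier of a next step computed alike is estimated from its B3LYP-D3(BJ)/def2-SVP barrier by adding the class's median, and 0.9 kcal/mol is the allowance: in eight of ten cases or more a counted step stayed within the allowance. Two distances for this step: 3.0 kcal/mol between its barriers at B3LYP-D3(BJ)/def2-SVP and at B3LYP-D3(BJ)/def2-TZVP as they stand, 0.6 kcal/mol once the median is added (15.8 kcal/mol): the latter is within the allowance. This step is one of the 70 steps counted. With the geometries unchanged, a better level, ωB97M-V/def2-TZVP, gives this step a barrier of 22.2 kcal/mol.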